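Trust nothing that cannot be read off the atoms. At the reactant end of the path every bond stands as drawn on the left of this reaction: `C[C:6]([CH3:3])=[CH:4]/[CH:9]=[N:7]/c1cccc(Br)c1>>C[C:6](=[CH2:3])/[CH:4]=[CH:9]\[NH:7]c1cccc(Br)c1`. On that left side H3 belongs to C3, one of two methyl carbons on C6. C6 is double-bonded to C4, C4 is singly bonded to C9, and C9 is double-bonded to N7, which carries the bromophenyl ring and, on this side, no hydrogen. As drawn, from left to right, this step is a [1,5] sigmatropic shift of hydrogen from a methyl group, cis to the imine carbon and facing the lone pair of nitrogen, to the nitrogen of a 1-azadiene, giving a dienamine.

Now for what the drawing demands. One bond breaks, H3-C3, and one bond forms, H3-N7. Follow the chain C3, C6, C4, C9, N7: five atoms, with H3 leaving one end of the chain and arriving at the other. The drawing asks for a further change along that chain. C3-C6 rises to a double bond, C4-C9 rises to a double bond, C6-C4 drops to a single bond, and C9-N7 drops to a single bond. On the right of the reaction, C3 is a methylene end and N7 holds the former H3 and the ring. The unlabelled methyl group on C6 stays a methyl group, and C4 and C9 each keep their own hydrogen. Nothing on the bromophenyl ring changes in the drawing, and a sceptic can set that ring aside.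

A drawing, though, holds no energy and no distance. For those, the terms have to be stated plainly. Here the level is B3LYP-D3(BJ)/def2-SVP in the gas phase, energies are told in electronic energy and a barrier is measured from the minimum at the reactant end of the path, save where something else is named. The charges are IAO charges and the bond orders are of Wiberg's kind, in the IAO basis.

Take the atoms at hand: how far is H3 from N7, and how far from C3, near the start of the stretch? 4% of the way along the stretch of the path in which the bonds change, the electronic energy at B3LYP-D3(BJ)/def2-SVP in the gas phase lies 9.5 kcal/mol above the minimum at the reactant end of the path; H3-N7 measures 1.93 Å (bond order 0.05), H3-C3 measures 1.10 Å (0.88).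

Next comes the saddle point, which no drawing can locate. Where does the transition state lie? The transition state lies at 44% of the stretch of the path in which the bonds change. Is that place on the path the same thing as the progress of the bonds? Judged by how far the bond changes have come at the transition state, 52% on average (under 40% early, over 60% late), the transition state is central; the per cent of the stretch says where it lies on the way, which is another measure. The path runs in one stage. How high is the barrier? The calculation gives a barrier of 25.2 kcal/mol at B3LYP-D3(BJ)/def2-SVP in the gas phase, in electronic energy, above the minimum at the reactant end of the path, and beside it stands a barrier of 29.0 kcal/mol at ωB97M-V/def2-TZVP//B3LYP-D3(BJ)/def2-SVP in the gas phase, in electronic energy, above the minimum at the reactant end of the path.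

And H3 itself, at the close of the stretch: which of C3 and N7 holds it now? 95% of the way along the stretch of the path in which the bonds change, the electronic energy at B3LYP-D3(BJ)/def2-SVP in the gas phase lies 9.1 kcal/mol above the minimum at the reactant end of the path; H3-N7 measures 1.02 Å (bond order 0.82), H3-C3 measures 1.93 Å (0.06). The path goes on beyond the point at 95% of that stretch: the energy there is still 7.5 kcal/mol above the minimum at the product end of the path. The calculation finds a reaction energy of 1.6 kcal/mol at B3LYP-D3(BJ)/def2-SVP in the gas phase, in electronic energy, between the minima at the two ends of the path.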